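Two bonds to make in `C1CC[CH:4]=[N+:8]([O-:9])C1.C/[CH:7]=[CH:5]\OC(F)(F)F>>C[C@@H:7]1[C@@H:4]2CCCC[N:8]2[O:9][C@@H:5]1OC(F)(F)F`: C4-C7 and O9-C5. C4-N8 drops to a single bond, and C7-C5 drops to a single bond. Reading the partners: in `[O-:9][N+:8]1=[CH:4]CCCC1`, N8 sits in a six-membered ring, carries O9 and is double-bonded to C4. In `C/[CH:7]=[CH:5]\OC(F)(F)F`, C7 carries the methyl group and C5 carries the trifluoromethoxy group. The product `C[C@H:7]1[C@@H:5](OC(F)(F)F)[O:9][N:8]2CCCC[C@@H:4]12` has C4 bonded to C7 and O9 bonded to C5, so a new five-membered ring of C4, N8, O9, C5 and C7 is fused onto the old six-membered ring.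

As drawn, from left to right, this step is a 1,3-dipolar cycloaddition of a nitrone to an alkene.

The structure in these notes is the endo saddle point, with methyl as the reference group, and the reacting atoms there form a ring of five atoms. It was optimised, along with the minima on both sides, at B3LYP-D3(BJ)/def2-SVP. Every other level below is a single point on those geometries.

Open questions. How high is this saddle point above the separated molecules? How far does that number differ from level to level, with the geometries held? What does the reaction energy come to at each level?

Convention for these notes: what follows is electronic energy at B3LYP-D3(BJ)/def2-SVP in the gas phase, with each barrier counted from the separated molecules, wherever nothing else is named.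

Shifts go down first. From B3LYP-D3(BJ)/def2-SVP to B3LYP/6-31G(d)//B3LYP-D3(BJ)/def2-SVP the barrier, counted from the separated molecules, rises by 9.8 kcal/mol; both barriers are in electronic energy in the gas phase. Keep that basis set for the second single point. From B3LYP-D3(BJ)/def2-SVP to B3LYP-D3(BJ)/6-31G(d)//B3LYP-D3(BJ)/def2-SVP the barrier, counted from the separated molecules, moves by 0.1 kcal/mol: the two values count as about the same; both barriers are in electronic energy in the gas phase. Then the basis set changes for the third. From B3LYP-D3(BJ)/def2-SVP to B3LYP-D3(BJ)/def2-TZVP//B3LYP-D3(BJ)/def2-SVP the barrier, counted from the separated molecules, rises by 7.1 kcal/mol; both barriers are in electronic energy in the gas phase. The fourth keeps that basis set and changes the functional. From B3LYP-D3(BJ)/def2-SVP to ωB97M-V/def2-TZVP//B3LYP-D3(BJ)/def2-SVP the barrier, counted from the separated molecules, rises by 6.1 kcal/mol; both barriers are in electronic energy in the gas phase.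

Now the barriers themselves, with the geometry's own level at the head and the single points in the same order: the barrier in electronic energy above the separated molecules in the gas phase, always with the saddle point and the minima on both sides as optimised at B3LYP-D3(BJ)/def2-SVP, comes to 10.0 kcal/mol at B3LYP-D3(BJ)/def2-SVP, 19.8 kcal/mol at B3LYP/6-31G(d), 10.1 kcal/mol at B3LYP-D3(BJ)/6-31G(d), 17.1 kcal/mol at B3LYP-D3(BJ)/def2-TZVP and 16.1 kcal/mol at ωB97M-V/def2-TZVP.

Next, the two sides of the drawn reaction, in that order again. The calculation puts the step at a -35.7 kcal/mol reaction energy between the separate, relaxed molecules of the two sides, in electronic energy at B3LYP-D3(BJ)/def2-SVP in the gas phase. The opening single point carries a -27.7 kcal/mol reaction energy between the separate, relaxed molecules of the two sides, in electronic energy at B3LYP/6-31G(d)//B3LYP-D3(BJ)/def2-SVP in the gas phase. Then comes a -36.6 kcal/mol reaction energy between the separate, relaxed molecules of the two sides, in electronic energy at B3LYP-D3(BJ)/6-31G(d)//B3LYP-D3(BJ)/def2-SVP in the gas phase. The third entry in my notes is a -26.4 kcal/mol reaction energy between the separate, relaxed molecules of the two sides, in electronic energy at B3LYP-D3(BJ)/def2-TZVP//B3LYP-D3(BJ)/def2-SVP in the gas phase. The fourth single point closes the list with a -38.5 kcal/mol reaction energy between the separate, relaxed molecules of the two sides, in electronic energy at ωB97M-V/def2-TZVP//B3LYP-D3(BJ)/def2-SVP in the gas phase.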